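The forecaster judged at first sight that the substrate in `[O:8]=[c:7]1[nH:9]cccc1.CC(C)(C)O[C@:2](Oc1ccccc1)([N@H+:3](CNCc1ccco1)Cc1ccco1)[O-:11]>>o1cccc1CNC[N:3](Cc1ccco1)[C@:2](Oc1ccccc1)([OH:11])OC(C)(C)C.c1cc[c:7]([n:9]c1)[OH:8]` should be a poor resting state, with separated charges on nearby atoms. The step is a proton relay through 2-pyridone which converts a zwitterionic tetrahedral adduct into the neutral one.

The drawn structures define what has to change. In the substrate, C2 bears N3, O11 and two further oxygen substituents. N3 carries H3 and a formal positive charge, and O11 carries a formal negative charge. In the pyridone, N9 carries H9 and O8 is double-bonded to C7. In the products, the former H9 sits on O11 and the former H3 sits on O8, and N9 carries no hydrogen. Thus O11-H9 and H3-O8 form, while N3-H3 and N9-H9 break.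

The forecaster expected neutralising the charges to release a lot of energy. That release should exceed the price of the less favoured hydroxypyridine tautomer. The forecaster reasoned that the alkoxide should be strongly basic. The two adjacent oxygens and the neighbouring ammonium should temper that basicity to some degree. It also thought the ammonium proton unusually acidic, given three electronegative groups on the neighbouring carbon. The forecaster concluded that a strongly exergonic step with preorganised, compressed contacts should have its barrier eased, and it fixed a value on that reasoning.

The forecaster then pictured the geometry of the transition state. It reasoned that the alkoxide should drive the motion. H9 should then move first, and N9-H9 should be the bond stretched the further. Negative charge building on O8 should pull H3 off N3, but that motion should come behind, so N3-H3 should be stretched less than N9-H9.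

The discussion now turns to the calculation and to what it can support. For all that comes next, the zero is the minimum on the reactant side, in gas-phase electronic energy, if nothing else is said; at the start of the path the molecules lie together as one complex. The energies and structures were taken from OrbMol v2 (a neural network potential).

The question of how high the step stands comes first. The calculation shows a 6.2 kcal/mol barrier. The blind guess of 2.5 kcal/mol for the barrier ended up 3.7 kcal/mol too low. The barrier belongs to one initial conformer.

The bonds are the next question. For these, GFN2-xTB gave the Wiberg bond orders. On the forming side, O11-H9 at the transition state, 1.35 Å, is longer than H3-O8, 1.14 Å. The computed structure shows an O11-H9 bond order of 0.29 at the saddle point beside an H3-O8 bond order of 0.53. The finished bonds have an O11-H9 length of 1.00 Å in the path's last minimum and an H3-O8 distance of 0.99 Å at the product end of the path. The carbon-oxygen bonds at O11 and O8 show a C2-O11 bond order of 1.18 in the transition structure and an O8-C7 bond order of 1.30.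

The breaking bonds carry the two remaining questions. The N3 side has an N3-H3 bond order of 0.33. For this bond the calculation places an N3-H3 distance of 1.05 Å at the path's reactant end beside N3-H3 of length 1.38 Å at the saddle. The guess of 1.15 Å for N3-H3 proved 0.23 Å too short.

The N9 side has an N9-H9 bond order of 0.59. Its computed geometries give N9-H9 at 1.04 Å in the path's first minimum beside N9-H9 at 1.16 Å at the saddle. The guess of 1.32 Å for N9-H9 ended up 0.16 Å too long. The potential was built to copy ωB97M-V/def2-TZVPD. The energy of the saddle point was lowered by three tenths of a kcal/mol, to agree with DFT on similar steps.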